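What barrier does the calculation give for the step `CO[C:4](=[S:1])[O:2][c:7]1ccc(-c2ccccc2F)cc1>>CO[C:4]([S:1][c:7]1ccc(-c2ccccc2F)cc1)=[O:2]`, and where does this step stand among the steps of its class?

The bond C7-S1 has to be made and the bond C7-O2 has to be broken. As drawn, from left to right, this step is a 1,3 shift of an aryl group from oxygen to sulfur in O-aryl thiono compounds.

The reactant is built around C4, a carbon with three neighbours: S1 by a double bond, O2 by a single bond, and the oxygen of a methoxy group by a single bond. S1 is bonded to C4 alone. O2 links C4 to C7, a carbon of a six-membered benzene ring. Besides O2, the neighbours of C7 are two ring carbons, each bearing hydrogen. The ring carbon opposite C7 carries another benzene ring, and that outer ring has one fluorine, on a carbon adjacent to the one that joins the two rings. Along the chain S1, C4, O2, C7, the atoms S1 and C7 stand three bonds apart, with no bond between them. No charge is drawn on any atom of either molecule.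

New in the product is the C7-S1 bond, and S1 now links C4 to C7. C7 bears sulfur in place of oxygen. C4-S1 drops to a single bond, O2-C4 rises to a double bond, and O2 is bonded to C4 alone, as the oxygen of a carbonyl group.

On geometries from B3LYP-D3(BJ)/def2-SVP throughout: electronic energies in the gas phase, with barriers from the reactant at its lowest located minimum. -0.1 kcal/mol: by so much this step's barrier moves from B3LYP/def2-SVP, 43.8 kcal/mol, to B3LYP-D3(BJ)/def2-SVP, 43.7 kcal/mol. Eight of ten of the 253 steps of its class computed alike show a move between -0.5 kcal/mol and +0.3 kcal/mol, with a median of -0.2 kcal/mol: this step lies inside that span. At -0.2 kcal/mol the class's median move adds little, so the allowance matters most; the barrier at B3LYP-D3(BJ)/def2-SVP of a next step computed alike is estimated by its barrier at B3LYP/def2-SVP with the class's median added, give or take 0.5 kcal/mol: no fewer than eight of ten counted steps lay within the allowance. Taken as it is, this step's barrier at B3LYP/def2-SVP misses the one at B3LYP-D3(BJ)/def2-SVP by 0.1 kcal/mol; adding the median gives 43.6 kcal/mol and leaves 0.1 kcal/mol: within the allowance. This step is itself among the 253 steps counted.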